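Two bonds form and one breaks in `FC(F)(F)c1ccc([C:7]#[CH:1])cc1.C[S:2][OH:9]>>C[S@@:2]([C:7](c1ccc(C(F)(F)F)cc1)=[CH2:1])=[O:9]`: C1-H9 and C7-S2 are the new bonds, and O9-H9 breaks. I read the left side now. In the alkyne, C7 carries the aryl ring with its trifluoromethyl group, and C1 carries its own hydrogen. In the other molecule, S2 holds a methyl group and O9, and O9 holds H9. Now the right side. S2 still holds the methyl group and O9, and it has gained C7. The former H9 sits on C1, which is now a methylene end. C7 and C1 are joined by a triple bond on the left and by a double bond on the right, and S2-O9 goes from a single bond to a double bond. I have the atoms placed, and I can name the step.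

The step drawn here, read from left to right, is a syn addition of a sulfenic acid to an alkyne over five centres, giving the vinyl sulfoxide.

Now the energies. The saddle point and the minima on both sides were optimised at B3LYP-D3(BJ)/def2-SVP, in gas phase. Every other level is a single point on those structures. I set down my questions. How high is the saddle point at each level? What is the reaction energy at each? How far does each barrier stand from the one at the geometry's own level?

Unless something else is named, barriers are counted from the separated molecules and given in electronic energy, in the gas phase, at B3LYP-D3(BJ)/def2-SVP.

I start with the geometry's own level. The calculation gives a barrier that comes to 6.2 kcal/mol in electronic energy above the separated molecules at B3LYP-D3(BJ)/def2-SVP in the gas phase. For the whole step I write down a reaction energy that comes to -26.7 kcal/mol in electronic energy between the separate, relaxed molecules of the two sides at B3LYP-D3(BJ)/def2-SVP in the gas phase.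

I move on to the next level. The saddle point now carries a barrier that comes to 12.5 kcal/mol in electronic energy above the separated molecules at M06-2X/6-31G(d)//B3LYP-D3(BJ)/def2-SVP in the gas phase. Beside it I note a reaction energy that comes to -26.2 kcal/mol in electronic energy between the separate, relaxed molecules of the two sides at M06-2X/6-31G(d)//B3LYP-D3(BJ)/def2-SVP in the gas phase. I record the shift at once. Set against B3LYP-D3(BJ)/def2-SVP, M06-2X/6-31G(d)//B3LYP-D3(BJ)/def2-SVP raises the barrier, counted from the separated molecules, by 6.3 kcal/mol; both barriers are in electronic energy in the gas phase.

Another functional and another basis set come next. Here the step has a barrier that comes to 12.4 kcal/mol in electronic energy above the separated molecules at ωB97M-V/def2-TZVP//B3LYP-D3(BJ)/def2-SVP in the gas phase. I add a reaction energy that comes to -31.3 kcal/mol in electronic energy between the separate, relaxed molecules of the two sides at ωB97M-V/def2-TZVP//B3LYP-D3(BJ)/def2-SVP in the gas phase. Again the shift goes straight into my notes. Set against B3LYP-D3(BJ)/def2-SVP, ωB97M-V/def2-TZVP//B3LYP-D3(BJ)/def2-SVP raises the barrier, counted from the separated molecules, by 6.2 kcal/mol; both barriers are in electronic energy in the gas phase.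

Two levels remain, one functional on two basis sets. I take the first of them now. The step has a barrier that comes to 11.6 kcal/mol in electronic energy above the separated molecules at ωB97X-D/def2-SVP//B3LYP-D3(BJ)/def2-SVP in the gas phase. With it I write a reaction energy that comes to -25.6 kcal/mol in electronic energy between the separate, relaxed molecules of the two sides at ωB97X-D/def2-SVP//B3LYP-D3(BJ)/def2-SVP in the gas phase. Set against B3LYP-D3(BJ)/def2-SVP, ωB97X-D/def2-SVP//B3LYP-D3(BJ)/def2-SVP raises the barrier, counted from the separated molecules, by 5.4 kcal/mol; both barriers are in electronic energy in the gas phase.

One remains. I keep the same order of questions. The saddle point carries a barrier that comes to 15.0 kcal/mol in electronic energy above the separated molecules at ωB97X-D/6-311+G(d,p)//B3LYP-D3(BJ)/def2-SVP in the gas phase. The two sides stand at a reaction energy that comes to -24.1 kcal/mol in electronic energy between the separate, relaxed molecules of the two sides at ωB97X-D/6-311+G(d,p)//B3LYP-D3(BJ)/def2-SVP in the gas phase. Set against B3LYP-D3(BJ)/def2-SVP, ωB97X-D/6-311+G(d,p)//B3LYP-D3(BJ)/def2-SVP raises the barrier, counted from the separated molecules, by 8.8 kcal/mol; both barriers are in electronic energy in the gas phase.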